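`Br[C:3]#[N+:7][O-:9].CC(=O)/[CH:8]=[CH:4]/Cl>>CC(=O)[C@H:8]1[C:3](Br)=[N:7][O:9][C@@H:4]1Cl`

`N#C[C:3]#[N+:7][O-:9].CC(=O)/[CH:8]=[CH:4]/Cl>>CC(=O)[C@H:8]1[C:3](C#N)=[N:7][O:9][C@@H:4]1Cl`

One class holds both reactions shown: taken from left to right as drawn, either one is a 1,3-dipolar cycloaddition of a nitrile oxide to an alkene.

The bromo member and the cyano member contain the same alkene on the left-hand side: C8 and C4 share a double bond, C8 carries an acetyl group, and C4 carries a chlorine atom. Its partner in each reaction is a nitrile oxide, an open chain of C3, N7 and O9, with C3 triply bonded to N7, a formal positive charge on N7 and a formal negative charge on O9. The right-hand side of each reaction holds one molecule, built on a five-membered ring of C3, N7, O9, C4 and C8. Two bonds are new there: C3-C8 and O9-C4. The C8-C4 double bond drops to a single bond, the C3-N7 triple bond becomes a double bond, and the formal charges on N7 and O9 are gone. C8 and C4 are stereocentres on the right-hand side, each drawn with a defined configuration. The one group that differs stands on C3: a bromine atom in the bromo member, and a cyano group, bonded through its carbon, in the cyano member. On each side of each reaction this group sits directly on C3, an atom whose bonds change. On the left-hand side it occupies the end of the nitrile oxide chain; on the right-hand side it stands outside the ring, on a ring atom.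

Lower means more negative or less positive, and a lower member is named only where the two differ by more than 1.0 kcal/mol; a reaction energy is, for both members, the difference between the separate, relaxed molecules of the two sides, left-hand side subtracted from right-hand side; the same structures, those optimised at B3LYP-D3(BJ)/def2-SVP, are used at both levels; what is compared throughout is the electronic reaction energy in the gas phase.

At B3LYP-D3(BJ)/def2-SVP the bromo member shows a reaction energy of -48.1 kcal/mol, the cyano member one of -39.6 kcal/mol; the difference comes to 8.5 kcal/mol, and the lower value belongs to the bromo member.

The bromo member's reaction energy at B3LYP-D3(BJ)/def2-TZVP amounts to -45.0 kcal/mol, the cyano member's to -36.7 kcal/mol: a difference of 8.3 kcal/mol, and the bromo member lies lower.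

On paper, the cyano member's reaction forwards and the bromo member's backwards add up to an exchange, whose energy is the cyano member's reaction energy less the bromo member's.

The bromo member's reaction energy shifts by +3.1 kcal/mol between B3LYP-D3(BJ)/def2-SVP and B3LYP-D3(BJ)/def2-TZVP; the cyano member's shifts by +2.9 kcal/mol; with its sign, the difference is +8.5 kcal/mol before and +8.3 kcal/mol after the change, 0.2 kcal/mol apart.

For this class the count runs over 865 pairs, which draw on 961 reactions: this change of level shifts a reaction energy by 4.4 kcal/mol and the difference within a pair by 0.5 kcal/mol, median sizes; in eight pairs out of ten the difference changes by at most 0.9 kcal/mol; 624 pairs can be ranked at B3LYP-D3(BJ)/def2-SVP, and at B3LYP-D3(BJ)/def2-TZVP the ranking is unchanged in 541, reversed in none and lost, as too close, in 83; that count includes this pair.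

If a further pair from the class is to be judged, no correction is applied: the difference at B3LYP-D3(BJ)/def2-SVP is taken over at B3LYP-D3(BJ)/def2-TZVP, and eight times out of ten that misses by 0.9 kcal/mol or less; in 541 of the 624 ranked pairs the lower member stays the same; for a single reaction energy the median shift is 4.4 kcal/mol, two times the difference's 0.5 kcal/mol or more; the 0.9 kcal/mol reflects how the differences scatter, not how accurate either level is.

This pair's own difference changes by 0.2 kcal/mol between the two settings, within the rule's 0.9 kcal/mol; the bromo member stays the lower member, at B3LYP-D3(BJ)/def2-SVP and at B3LYP-D3(BJ)/def2-TZVP.

How often such an estimate holds was counted on some computed cases of the class; for further cases it may hold less often.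

The reaction energies are better taken from ωB97M-V/def2-TZVP, which on the same geometries gives -55.6 kcal/mol for the bromo member and -50.2 kcal/mol for the cyano member.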